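`C[CH:4](O)/[N:1]=[CH:3]\[CH2:5]C`

On C4 sit a methyl group, a hydroxyl group and the hydrogen H4, and C4 is also bonded to N1. N1 is double-bonded to C3. C3 carries one hydrogen and the methylene carbon C5, and C5 belongs to an ethyl group. As a synthetic chemist I read the reaction off the drawing: `C[CH:4](O)/[N:1]=[CH:3]\[CH2:5]C>>C[C:4](O)=[N+:1]=[CH-:3].C[CH3:5]`. Ethane leaves, and the fragment left behind has a positive charge drawn on N1 and a negative charge drawn on C3. C5-H4 forms, C5-C3 breaks and C4-H4 breaks, while C4-N1 rises to a double bond. H4 has to travel from C4 to C5, and the atoms between those two are N1 and C3. For the bonds below, by bond order is meant the Wiberg bond order in the IAO basis.

What would one expect from this drawing alone? The forecaster pictured H4, C4, N1, C3 and C5 as a cyclic array with poor overlap. It expected a charge-separated product of high energy. The forecaster thought the hydroxyl and methyl groups on C4 would help a little. It argued that ethane would give back part of the cost. The forecaster still judged the step to be strongly uphill, and it expected these points to push the barrier up. The forecaster reasoned that the saturated C5 could not accept a new hydrogen while still fully bonded to C3. It expected C5-C3 to stretch and largely rupture, and it expected H4 to move across to C5 only then. The transition state should come late, with the carbon-carbon bond essentially gone and the hydrogen in mid-transfer. The path would then run in two stages through one transition state: carbon-carbon cleavage, then hydrogen transfer.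

Now the path itself. Barriers are counted from the minimum at the reactant end of the path; unless something else is named they are given in electronic energy, in the gas phase, at B3LYP-D3(BJ)/def2-SVP. The bonds to watch are C5-H4, C5-C3 and C4-H4. 1% into the stretch of the path in which the bonds change, the electronic energy at B3LYP-D3(BJ)/def2-SVP in the gas phase stands at 34.6 kcal/mol above the minimum at the reactant end of the path; C5-H4 is 1.98 Å long (bond order 0.02), C5-C3 is 1.88 Å long (0.89), C4-H4 is 1.08 Å long (0.90). Stay with the same three, C5-C3 and C4-H4 beside C5-H4. 50% into that stretch the energy stands at 77.9 kcal/mol; C5-H4 is 1.72 Å long (bond order 0.13), C5-C3 is 2.39 Å long (0.63), C4-H4 is 1.12 Å long (0.79). The point at 50% of that stretch is not the path's end: its energy stands 33.6 kcal/mol above the minimum at the product end of the path. The calculation gives a 44.3 kcal/mol reaction energy in electronic energy between the minima at the two ends of the path at B3LYP-D3(BJ)/def2-SVP in the gas phase.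

Where does the transition state lie? The transition state comes at 70% of the stretch of the path in which the bonds change. For the place of the saddle point on the path, the blind forecast that the transition state would be late does not hold: judged by how far the bond changes have come, the transition state is central. How high does the energy go? The climb comes out as a barrier in electronic energy above the minimum at the reactant end of the path at B3LYP-D3(BJ)/def2-SVP in the gas phase that comes to 87.8 kcal/mol. Beside it stands a barrier in electronic energy above the minimum at the reactant end of the path at ωB97M-V/def2-TZVP//B3LYP-D3(BJ)/def2-SVP in the gas phase that comes to 95.5 kcal/mol. The blind forecast of 62.0 kcal/mol for the barrier in electronic energy above the minimum at the reactant end of the path at B3LYP-D3(BJ)/def2-SVP in the gas phase lies 25.8 kcal/mol under the calculated value.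

Do the bonds change together or one after the other? C5-C3 reaches half of its change at 62% of the stretch of the path in which the bonds change, and C4-H4 reaches half of its change at 71% of that stretch. C5-H4 reaches half of its change at 71% of that stretch. At the transition state, C5-C3 is further along than C4-H4. Concerning the sequence, the blind forecast that C5-C3 would change before C4-H4 along the path has the numbers leaning its way: they put C5-C3 ahead, though not by enough on every measure for a firm call. The forecast that the path would run in two stages does not hold: the path has a single stage.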